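In `[CH2:6]=[N+:4]=[N-:8].COC(=O)[C:2]#[C:5]C(F)(F)F>>COC(=O)[C:2]1=[C:5](C(F)(F)F)[CH2:6][N:4]=[N:8]1`, a methyl ester group sits on C2 and a trifluoromethyl group on C5, the two carbons of the triple bond, while the carbon C6 of the other molecule carries two hydrogens and no further group. The step drawn here, read from left to right, is a 1,3-dipolar cycloaddition of a diazo compound to an alkyne. The diazo compound, `[CH2:6]=[N+:4]=[N-:8]`, is diazomethane, a chain of three atoms. C6 is its methylene end and is double-bonded to N4, the central nitrogen, which bears the formal positive charge. N4 is double-bonded in turn to N8, the terminal nitrogen, which bears the formal negative charge. The alkyne, `COC(=O)[C:2]#[C:5]C(F)(F)F`, has no hydrogen on either carbon of its triple bond: C2 is bonded to the carbonyl carbon of the ester group, and C5 to the carbon of the trifluoromethyl group. The two ends of the triple bond therefore differ, and the labels tell which end meets which atom of the chain. C6-C5 forms between the methylene end and the carbon with the trifluoromethyl group. N8-C2 forms between the terminal nitrogen and the carbon with the ester group. In the same step, C6-N4 drops to a single bond and C5-C2 drops from a triple to a double bond. N4-N8 is drawn as a double bond on both sides of the arrow. At the saddle point, the reacting atoms form a ring of five atoms. The product, `COC(=O)[C:2]1=[C:5](C(F)(F)F)[CH2:6][N:4]=[N:8]1`, is a neutral molecule with a new five-membered ring of C2, C5, C6, N4 and N8. In that ring, C2 bears the ester group, C5 bears the trifluoromethyl group, and C6 is a methylene group between C5 and N4. Both barriers count from the separated molecules, at B3LYP-D3(BJ)/def2-SVP, with geometries and harmonic frequencies of that level, as ideal gases at 298.15 K and 1 atm each; in this class two molecules meet at the saddle point. The Gibbs free energy of activation is the electronic barrier plus the changes in zero-point energy and thermal enthalpy, plus the entropy term, which is minus the temperature times the change in entropy. The barrier goes from 2.0 kcal/mol in electronic energy to 16.2 kcal/mol in free energy: by +14.2 kcal/mol. Two molecules become one unit at the saddle point, so free motion turns into vibration: the entropy term alone comes to +13.5 kcal/mol. In the 227 reactions counted for this class the median correction is +12.8 kcal/mol, four in five from +11.6 kcal/mol to +14.4 kcal/mol; here it lies inside that range. For a further reaction of the class: its electronic barrier plus 12.8 kcal/mol, margin 1.6 kcal/mol: enough in at least four of five counted reactions. Here: 2.0 kcal/mol plus 12.8 kcal/mol makes 14.8 kcal/mol, against 16.2 kcal/mol computed: 1.4 kcal/mol apart, inside the margin.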